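`CC(=O)O[C:7]1=[C:5](C)[CH2:4][S:1](=O)(=O)[CH2:8]1>>CC(=O)O[C:7]([C:5](C)=[CH2:4])=[CH2:8].O=[S:1]=O`

`COC(=O)[C:7]1=[C:5](C)[CH2:4][S:1](=O)(=O)[CH2:8]1>>COC(=O)[C:7]([C:5](C)=[CH2:4])=[CH2:8].O=[S:1]=O`

Taken from left to right as drawn, the one reaction is a cheletropic loss of sulfur dioxide from a 3-sulfolene to a diene and so is the other.

The acetoxy member and the methoxycarbonyl member share one skeleton: the left-hand side of each is a single molecule, a five-membered ring closed by S1, C4, C5, C7 and C8, in which S1 carries two doubly bonded oxygens and C5 carries a methyl group. The right-hand side of each holds two molecules, sulfur dioxide and an open-chain diene. C4-S1 breaks and C8-S1 breaks, so the ring is gone on the right, and C4 and C8 are the two methylene ends of the diene. C4-C5 rises to a double bond, and C7-C8 rises to a double bond. C5-C7, the double bond of the ring, drops to a single bond. The one group that differs stands on C7 on both sides of each reaction. The acetoxy member has an acetoxy group there, joined to C7 through its singly bonded oxygen; the methoxycarbonyl member has a methoxycarbonyl group, joined to C7 through its carbonyl carbon. The group therefore sits on an atom whose bonds change, and that atom is next to C8, one of the two carbons bonded to S1.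

The four numbers rest on the structures optimised at B3LYP-D3(BJ)/def2-SVP; the reaction energies compared are electronic ones, for the gas phase; a difference of 1.0 kcal/mol or less is too close to call; above that, the lower reaction energy is the more negative or less positive one; both reaction energies are defined alike: the difference between the separate, relaxed molecules of the two sides, with the left-hand side subtracted.

At B3LYP/def2-SVP, 3.0 kcal/mol is computed as the reaction energy of the acetoxy member, 6.3 kcal/mol as that of the methoxycarbonyl member: the acetoxy member is lower in reaction energy by 3.3 kcal/mol.

At B3LYP-D3(BJ)/def2-SVP the acetoxy member shows a reaction energy of 9.0 kcal/mol, the methoxycarbonyl member one of 12.8 kcal/mol; the acetoxy member's reaction energy is the lower of the two, by 3.8 kcal/mol.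

The difference, the methoxycarbonyl member's reaction energy less the acetoxy member's, is what a formal exchange would cost or give: the methoxycarbonyl member's reaction forwards together with the acetoxy member's backwards.

From B3LYP/def2-SVP to B3LYP-D3(BJ)/def2-SVP, +6.0 kcal/mol is the shift of the acetoxy member's reaction energy and +6.5 kcal/mol that of the methoxycarbonyl member's; that takes the difference from +3.3 kcal/mol to +3.8 kcal/mol: a change of 0.5 kcal/mol.

For 397 pairs from 293 reactions of the class, 0.3 kcal/mol is the median size of a difference's change, 7.8 kcal/mol that of a reaction energy's shift; in eight pairs out of ten the change is 0.9 kcal/mol or less; 300 pairs can be ranked at B3LYP/def2-SVP, and at B3LYP-D3(BJ)/def2-SVP the ranking is unchanged in 284, reversed in none and lost, as too close, in 16; this pair was itself counted.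

For a pair of the class that was not counted, the difference at B3LYP/def2-SVP serves as the estimate at B3LYP-D3(BJ)/def2-SVP, to within 0.9 kcal/mol eight times out of ten; of the 300 ranked pairs the ranking survives in 284; one reaction energy alone shifts by 7.8 kcal/mol in the median, at least double the 0.3 kcal/mol of a difference; the 0.9 kcal/mol reflects how the differences scatter, not how accurate either level is.

For this pair the rule is off by 0.5 kcal/mol, a miss within the 0.9 kcal/mol that covers eight pairs in ten; and the acetoxy member keeps the lower reaction energy from B3LYP/def2-SVP to B3LYP-D3(BJ)/def2-SVP.

How often such an estimate holds was counted on some computed cases of the class; for further cases it may hold less often.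

On the same geometries the more reliable ωB97M-V/def2-TZVP gives reaction energies of +18.2 kcal/mol for the acetoxy member and +21.9 kcal/mol for the methoxycarbonyl member.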